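Let us put the step on the board and take our time with it: `CC1C[CH2:8][C:5]1(O)[OH:6]>>CC(C[CH3:8])[C:5](O)=[O:6]`. The forecaster thought of it at once as a four-centre fragmentation, and it expected such a process to be costly.

We read the drawing together. The reactant is a four-membered carbon ring, and C5 in that ring bears two hydroxyl groups, one of them holding O6 and H6. C8 is the ring methylene joined to C5, and the other ring neighbour of C5 bears a methyl group. C5-C8 breaks, so the ring opens. O6-H6 breaks and C8-H6 forms, so H6 moves from oxygen to carbon. C5-O6 rises to a double bond, and the open chain ends in an acid group at C5.

The forecaster reasoned that H6 would have to be shared between O6 and C8 at an awkward angle. It thought that a strong carbon-carbon bond would be stretched open during that sharing. Opening the ring should pull the transition state down with the product. The hydroxyl group that stays on C5 should help the growing carbonyl there. The forecaster concluded that delivering a hydrogen to a carbon through a four-membered array would outweigh these savings. It reasoned that C5-C8 would be stretched past a normal single bond at the transition state, and that O6-H6 would be elongated yet still unbroken. The forecaster argued that the step should run strongly downhill, but that the four-centre geometry would force bond stretching before H6 could reach C8. The forecaster concluded that the transition state would stand midway.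

Now we go to the calculation, and we begin with the climb. For every height that comes next, barriers are counted from the minimum at the reactant end of the path; unless something else is named they are given in electronic energy, in the gas phase, at B3LYP-D3(BJ)/def2-SVP. For this ring opening the calculation gives a barrier of 60.2 kcal/mol in electronic energy above the minimum at the reactant end of the path at B3LYP-D3(BJ)/def2-SVP in the gas phase. The blind forecast of 58.0 kcal/mol for the barrier in electronic energy above the minimum at the reactant end of the path at B3LYP-D3(BJ)/def2-SVP in the gas phase was 2.2 kcal/mol too low. Across the whole step we then have a reaction energy in electronic energy between the minima at the two ends of the path at B3LYP-D3(BJ)/def2-SVP in the gas phase that comes to -31.7 kcal/mol.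

Let us look at the saddle point, beginning on the oxygen side. We write O6-H6 at 0.97 Å at the reactant end of the path beside O6-H6 at 1.08 Å at the transition state. The forecast of 1.30 Å for O6-H6 was 0.22 Å too long. Turning to the ring bond, the optimised structures have C5-C8 at 1.54 Å at the reactant end of the path and C5-C8 at 2.36 Å at the transition state. The forecast of 2.15 Å for C5-C8 was 0.21 Å too short. On the carbon that receives H6, the geometry shows C8-H6 at 1.70 Å, and the path ends with C8-H6 at 1.10 Å at the product end of the path.

Now we count electrons, where the charges are IAO charges and the bond orders are of Wiberg's kind, in the IAO basis. The saddle point has C8-H6 with a bond order of 0.23 at the transition state, O6-H6 with a bond order of 0.55 and C5-C8 with a bond order of 0.30. Beside these we write C5-O6 with a bond order of 1.23. The two carbons of the ring bond come next. C8 carries -0.27 e on C8 at the reactant end of the path and -0.59 e on C8 at the transition state. Its partner C5 carries 0.40 e on C5 at the reactant end of the path and 0.54 e on C5 at the transition state.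

We can now ask how far each bond has travelled. C5-C8 has made 69% of its change in bond order, while O6-H6 has made 36% of its change in bond order. C8-H6 has made 24% of its change in bond order. Looking along the whole path, along the path O6-H6 and C8-H6 change together, and the path has a single stage. On average the three forming and breaking bonds stand at 43% of their change in bond order at the transition state. The blind forecast that the transition state would be central holds: the transition state is central.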